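Bonds to make and break, with the labels of `COC[NH+:9](COC)[BH3-:4].[CH2:2]=[O:1]>>COC[N:9](COC)[BH2:4].[CH3:2][OH:1]`: H9-O1 and H4-C2 form, H9-N9 and B4-H4 break. The step drawn here, read from left to right, is a transfer of two hydrogens from an amine borane to a carbonyl group.

Note to self, the left-hand molecule is `COC[NH+:9](COC)[BH3-:4]`. N9 carries four substituents: H9, B4 and two methoxymethyl groups, each joined to N9 through its methylene carbon. N9 bears a formal positive charge. B4 carries three hydrogens, H4 among them, plus its bond to N9, and it bears a formal negative charge, so the molecule as a whole is neutral. The partner is formaldehyde, `[CH2:2]=[O:1]`, with C2 double-bonded to O1 and two hydrogens on C2.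

The two hydrogens that change places sit on neighbouring atoms of the amine borane: H9 on N9, H4 on B4. H9 ends up on O1 and H4 ends up on C2, so each end of the carbonyl group receives one hydrogen. C2-O1 drops to a single bond. B4 and N9 are drawn joined by a single bond on both sides of the arrow. The methoxymethyl groups, the two remaining hydrogens on B4 and the two original hydrogens on C2 are bystanders in the drawing.

The right-hand side is `COC[N:9](COC)[BH2:4]` and `[CH3:2][OH:1]`. In the first, N9 now has three substituents and B4 has two hydrogens, and both atoms are free of formal charge. The second is methanol, where the new bonds are H4-C2 and H9-O1.

Barriers from the complex of the two partners, in electronic energy, in the gas phase, on geometries optimised at B3LYP-D3(BJ)/def2-SVP. Counted from the separated molecules this step's barrier at B3LYP-D3(BJ)/def2-SVP is negative, -5.1 kcal/mol: the two first bind to a complex 9.9 kcal/mol below them, and the saddle point still lies below where they started; so the barriers here count from that complex. Keep basis-set superposition in mind: with a double-zeta basis, partners that sit close use each other's basis functions, so the complex and the saddle point both come out a few kcal/mol too low relative to the separated molecules. This step's barrier reads 4.8 kcal/mol at B3LYP-D3(BJ)/def2-SVP and 7.0 kcal/mol at B3LYP-D3(BJ)/def2-TZVP, a move by +2.2 kcal/mol. The class's own record, 155 steps computed alike: a median move of +1.4 kcal/mol, eight of ten from +0.7 kcal/mol to +1.9 kcal/mol: this step lies over the upper end of that span. The barrier at B3LYP-D3(BJ)/def2-SVP with the class's median added came within 0.7 kcal/mol of the barrier at B3LYP-D3(BJ)/def2-TZVP in eight of ten or more of these steps: allow for as much on a next step of the class. For this step the sum is 6.2 kcal/mol and the barrier at B3LYP-D3(BJ)/def2-TZVP 7.0 kcal/mol: 0.8 kcal/mol apart, outside the allowance; without the median added the miss is 2.2 kcal/mol; this step is one of the 155 steps counted.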